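I start with the drawing. `CCO[c:4]1nc[cH:1][n:8][n:7]1` is a six-membered ring holding three nitrogens and three carbons. C4 carries the ethoxy group and is bonded to N7. C1 carries a hydrogen and is bonded to N8, and N7 and N8 are neighbours in the ring. `[CH:6]#[C:3]Cc1ccoc1` is an alkyne joined through a methylene link to a furan ring. C6 is the terminal alkyne carbon and carries a hydrogen. C3 carries the methylene group.

I write the step out: `CCO[c:4]1nc[cH:1][n:8][n:7]1.c1cc(C[C:3]#[CH:6])co1>>CCO[c:4]1nc[cH:1][c:3](Cc2ccoc2)[cH:6]1.[N:8]#[N:7]`. C4-C6 forms and C1-C3 forms. C4-N7 breaks and N8-C1 breaks, and dinitrogen leaves. Two bonds form and two break.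

As drawn, from left to right, this step is a Diels-Alder reaction of a triazine or pyridazine with an alkyne in which dinitrogen leaves in the same kinetic step. From the saddle point the path followed at this level leads down to the aromatic ring and dinitrogen; at the bicyclic adduct's geometry, far below the saddle point, it crosses a nearly flat shelf, falling only a little, without stopping at a minimum: on this path cycloaddition and loss of dinitrogen are one step.

Now the open questions. How high is the saddle point above the two molecules? How far does that number move when I change the kind of energy? How far does it move when I change the level on the same geometries?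

I fix my terms: energies are given in electronic energy at ωB97M-V/def2-TZVP//B3LYP-D3(BJ)/def2-SVP in the gas phase and a barrier is counted from the separated molecules, unless something else is named. The calculation gives a barrier of 24.9 kcal/mol at ωB97M-V/def2-TZVP//B3LYP-D3(BJ)/def2-SVP in the gas phase, in electronic energy, above the separated molecules.

Now I go through the kinds of energy, one at a time. With zero-point energy included, I note a barrier of 25.6 kcal/mol at ωB97M-V/def2-TZVP//B3LYP-D3(BJ)/def2-SVP in the gas phase, in electronic energy with zero-point energy, above the separated molecules. The enthalpy of activation is the heat content of the saddle point minus that of the separated molecules, with zero-point and thermal motion included. For enthalpy, I note a barrier of 25.0 kcal/mol at ωB97M-V/def2-TZVP//B3LYP-D3(BJ)/def2-SVP in the gas phase, in enthalpy, above the separated molecules. Free energy is next, and the computed value is a barrier of 39.1 kcal/mol at ωB97M-V/def2-TZVP//B3LYP-D3(BJ)/def2-SVP in the gas phase, in free energy (harmonic, 1 atm), above the separated molecules. I change the treatment of the low modes and get a barrier of 40.0 kcal/mol at ωB97M-V/def2-TZVP//B3LYP-D3(BJ)/def2-SVP in the gas phase, in free energy (low modes after Grimme, 1 atm), above the separated molecules. Switching the standard state gives a barrier of 37.2 kcal/mol at ωB97M-V/def2-TZVP//B3LYP-D3(BJ)/def2-SVP in the gas phase, in free energy (harmonic, 1 M), above the separated molecules. With the low modes treated once more, I have a barrier of 38.1 kcal/mol at ωB97M-V/def2-TZVP//B3LYP-D3(BJ)/def2-SVP in the gas phase, in free energy (low modes after Grimme, 1 M), above the separated molecules.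

Now the method. Level after level on the same structures (the saddle point and the minima on both sides, from B3LYP-D3(BJ)/def2-SVP), the barrier in electronic energy above the separated molecules in the gas phase reads 21.4 kcal/mol at B3LYP-D3(BJ)/def2-SVP, 30.3 kcal/mol at B3LYP/6-31G(d), 17.9 kcal/mol at PBE0-D3(BJ)/def2-SVP and 24.9 kcal/mol at ωB97M-V/def2-TZVP. I take the shifts one by one. From B3LYP-D3(BJ)/def2-SVP to B3LYP/6-31G(d)//B3LYP-D3(BJ)/def2-SVP the barrier, counted from the separated molecules, rises by 8.9 kcal/mol; both barriers are in electronic energy in the gas phase. From B3LYP-D3(BJ)/def2-SVP to PBE0-D3(BJ)/def2-SVP//B3LYP-D3(BJ)/def2-SVP the barrier, counted from the separated molecules, falls by 3.5 kcal/mol; both barriers are in electronic energy in the gas phase.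

I end with where the step leads. The step has a -91.6 kcal/mol reaction energy at B3LYP-D3(BJ)/def2-SVP in the gas phase, in electronic energy, between the minima at the two ends of the path. It shows a -94.7 kcal/mol reaction energy at ωB97M-V/def2-TZVP//B3LYP-D3(BJ)/def2-SVP in the gas phase, in electronic energy, between the minima at the two ends of the path.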